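The cyano member: `N#C[C:9]1=[CH:6][CH2:1][S:3](=O)(=O)[CH2:2][CH:4]=[CH:10]1>>N#C/[C:9]([CH:6]=[CH2:1])=[CH:10]/[CH:4]=[CH2:2].O=[S:3]=O`. The methyl member: `C[C:9]1=[CH:6][CH2:1][S:3](=O)(=O)[CH2:2][CH:4]=[CH:10]1>>C/[C:9]([CH:6]=[CH2:1])=[CH:10]/[CH:4]=[CH2:2].O=[S:3]=O`. Read from left to right, both reactions drawn here are of one class: each is a cheletropic loss of sulfur dioxide from a 2,7-dihydrothiepine 1,1-dioxide to a hexa-1,3,5-triene whose middle double bond is cis along the chain.

In the cyano member and the methyl member alike, the reactant is a seven-membered ring of six carbon atoms and one sulfur atom, and the sulfur carries two oxygen atoms. From S3 the ring runs through the methylene C1 to C6 and C9, and on the other side through the methylene C2 to C4 and C10; C9 and C10 are joined by a single bond. The double bonds of the ring are C6-C9 and C10-C4. In both members two bonds break, C1-S3 and C2-S3, and none forms between atoms unbonded in the reactant. Each of C1-C6, C9-C10 and C4-C2 rises to a double bond, and each of C6-C9 and C10-C4 drops to a single bond. The one group that differs stands on C9: a cyano group in the cyano member, a methyl group in the methyl member. C9 holds no bond to sulfur; it is bonded to C6, and C6 in turn to C1. The products are sulfur dioxide and an open chain of six carbon atoms, running C1, C6, C9, C10, C4, C2, with the group still on C9.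

The kind of energy and the level stay the same throughout: electronic energy, at B3LYP-D3(BJ)/def2-SVP; which barrier is the lower is said only for gaps over 1.0 kcal/mol; each structure is the one optimised in the gas phase, and the solvent model is laid on it by a single point; either member's barrier starts from the reactant at its lowest located minimum. For the cyano member the barrier in the gas phase is 20.1 kcal/mol, for the methyl member it is 21.3 kcal/mol, a gap of 1.2 kcal/mol with the cyano member as the lower. In a conductor-like polarizable continuum model of toluene, the cyano member has a barrier of 21.0 kcal/mol and the methyl member one of 21.9 kcal/mol; at 0.9 kcal/mol apart the two are too close to call. Set against the gas phase, the conductor-like model of toluene moves the cyano member's barrier by +0.9 kcal/mol and the methyl member's by +0.6 kcal/mol; taken as the methyl member's barrier less the cyano member's, the gap is +1.2 kcal/mol in the gas phase and +0.9 kcal/mol in the conductor-like model of toluene, a move of 0.3 kcal/mol. Over 128 counted pairs, made of 92 reactions of this class, the sizes of the moves have these medians: 0.7 kcal/mol for a barrier, 0.1 kcal/mol for a gap; for eight of ten gaps the move is 0.3 kcal/mol or less; counted over the 67 pairs whose gap is called in the gas phase: the same order in the conductor-like model of toluene in 61, the other order in none, too close to call in 6; the count holds this pair too. Turning to a further pair of the class, carry the gap over from the gas phase to the conductor-like model of toluene unchanged and allow 0.3 kcal/mol, which covers eight cases of ten; a barrier by itself moves by 0.7 kcal/mol in the median, at least twice as far as a gap (0.1 kcal/mol); the 0.3 kcal/mol comes from the spread of the gaps' moves and holds nothing of the error of the continuum model. With 0.3 kcal/mol, the move of this pair's gap lies within the 0.3 kcal/mol that eight of ten keep; the cyano member has the lower barrier in the gas phase; in the conductor-like model of toluene the two are too close to call.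

How often such an estimate holds was counted on some computed cases of the class; for further cases it may hold less often.

Outside that comparison, on the same geometries, the more reliable ωB97M-V/def2-TZVP gives gas-phase barriers of 36.9 kcal/mol for the cyano member and 38.4 kcal/mol for the methyl member.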